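I start with what the forecaster could see: the structures, the bonds that change, the level, the medium and the question. What it could not see was any number from the calculation. I take the same seat and look at the drawing.

The step as drawn is `[CH2:1]=[O+:2][O-:6].Fc1cc(F)cc(C[OH:9])c1>>Fc1cc(F)cc(C[O:9][CH2:1][O:2][OH:6])c1`. The step drawn here, read from left to right, is a gas-phase addition of the O-H bond of a single water or alcohol molecule across a carbonyl oxide. I name the two molecules now: partner A is `[CH2:1]=[O+:2][O-:6]`, which bears C1, O2 and O6, and partner B is `[OH:9]Cc1cc(F)cc(F)c1`, which bears H9 and O9.

I read partner A. C1 carries a double bond to O2. O2 bears a formal plus charge, and O6 bears a formal minus charge. I read partner B. H9 sits on O9, O9 sits on a methylene group, and that group is joined to a ring with two fluorine atoms. Now the changes. C1-O9 forms. O6-H9 forms. O9-H9 breaks. C1-O2 drops to a single bond. The product chain runs from O9 through C1 and O2 to O6, and H9 ends on O6.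

What did the forecaster make of this? It judged partner A to be strongly polarized. It reasoned that C1 would be electrophilic and that O6 would be a good proton acceptor. The forecaster thought the two halves of the step would reinforce each other. The forecaster reasoned that the two fluorine atoms were remote and that their effects would largely cancel. It assumed the partners would first bind to a complex below the separated molecules. It expected the saddle point to rise only slightly above those separated molecules.

Then the geometry. The forecaster reasoned that a strongly downhill step with a low barrier should come early. It expected O9-H9 to be only slightly stretched at the saddle point. It pictured O6-H9 as still long there. The forecaster concluded that the transition state would be early.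

I commit to that account and open the calculation. Energy comes first, and I fix the terms: the level is ωB97M-V/def2-TZVP//B3LYP-D3(BJ)/def2-SVP in the gas phase and the energies are given in electronic energy, unless something else is named; a barrier is counted from the separated molecules. The first energy I want is the climb out of the complex, and the calculation gives a 7.1 kcal/mol barrier in electronic energy above the complex of the two partners at ωB97M-V/def2-TZVP//B3LYP-D3(BJ)/def2-SVP in the gas phase. Next comes a -6.2 kcal/mol barrier in electronic energy above the separated molecules at ωB97M-V/def2-TZVP//B3LYP-D3(BJ)/def2-SVP in the gas phase. The blind forecast of 3.0 kcal/mol for the barrier in electronic energy above the separated molecules at ωB97M-V/def2-TZVP//B3LYP-D3(BJ)/def2-SVP in the gas phase was 9.2 kcal/mol too high. Counted from the separated molecules this barrier is negative: the two first bind to a complex 13.3 kcal/mol below them, and the saddle point still lies below where they started.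

Now the far end of the step. The whole reaction comes with a -55.8 kcal/mol reaction energy in electronic energy between the separate, relaxed molecules of the two sides at ωB97M-V/def2-TZVP//B3LYP-D3(BJ)/def2-SVP in the gas phase.

What does each partner pay to reach its shape at the transition state? The electronic distortion energy of partner A at B3LYP-D3(BJ)/def2-SVP in the gas phase, 12.7 kcal/mol, is larger than that of partner B, 7.8 kcal/mol. Against that stands an electronic interaction energy of -29.2 kcal/mol between the two distorted partners at the transition state at B3LYP-D3(BJ)/def2-SVP in the gas phase.

Lengths next, one bond at a time. I begin with the bond that breaks. In the calculation I find O9-H9 measuring 0.99 Å at the reactant end of the path and O9-H9 measuring 1.06 Å at the transition state. The forecast of 1.07 Å for O9-H9 was 0.01 Å too long, which counts as a hit.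

I move to the bond that H9 is heading for. The optimised structures have O6-H9 measuring 0.98 Å at the product end of the path and O6-H9 measuring 1.49 Å at the transition state. The forecast of 1.40 Å for O6-H9 was 0.09 Å too short, which counts as a hit.

The third length I want belongs to the new bond at C1. The computed structures give C1-O9 measuring 2.01 Å and C1-O9 measuring 1.40 Å at the product end of the path.

Lengths alone leave one question open, and I need a second measure for it. Charges are IAO charges and bond orders are Wiberg bond orders in the IAO basis, at B3LYP-D3(BJ)/def2-SVP. The saddle point carries a bond order of 0.34 for C1-O9 at the transition state, a bond order of 0.26 for O6-H9 and a bond order of 0.62 for O9-H9. I turn these into progress, bond by bond. C1-O9 has covered 33% of the way to its product bond order, and O6-H9 has covered 19% of the way to its product bond order. O9-H9 has covered 17% of the way to its product bond order. On average the three forming and breaking bonds stand at 23% of their change in bond order. As for the position of the saddle point along the path, the blind forecast that the transition state would be early holds: the saddle point is early.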